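Question: how does the open chain `[H]/N=C(O)\C=C\C` close to the four-membered ring `CC1C=C(O)N1`, where on the path does the transition state lie, and how high is the barrier?

Start with the structures as drawn, `[H]/[N:7]=[C:3](O)\[CH:9]=[CH:1]\C>>C[CH:1]1[NH:7][C:3](O)=[CH:9]1`. The chain runs N7, C3, C9, C1. N7 carries a hydrogen and is drawn with a double bond to C3. C3 carries the hydroxyl group. C9 carries a hydrogen and is drawn with a double bond to C1, and C1 carries the methyl group. In the product N7 is joined to C1, so a ring of four atoms closes. The bond C1-N7 forms. The bond C9-C1 drops to a single bond, C3-C9 rises to a double bond, and C3-N7 drops to a single bond. The hydrogen stays on N7, the hydroxyl group stays on C3, and the methyl group stays on C1.

What would one expect from these structures alone? The forecaster reasoned that the two ends of the chain would have to twist out of conjugation to meet. It reasoned that conjugation would be given up while a small ring is built, so the barrier should be large. The forecaster judged that the methyl group on C1 would change this picture little. The forecaster thought that the lone pair on N7 would give no help to the closure. The forecaster assumed that the ring would lie above the open chain in energy, so it expected a late transition state. It reasoned that the twist and the making of the new bond would go along one path, so it expected one stage.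

Now follow the path, with two conventions set down at the outset. On the energies, what follows is electronic energy at B3LYP-D3(BJ)/def2-SVP in the gas phase wherever nothing else is named, with each barrier counted from the minimum at the reactant end of the path. On the bonds, by bond order is meant the Wiberg bond order in the IAO basis.

The thing to watch is the distance between the two chain ends, C1 and N7. Near the start of the stretch, the calculation gives this: at 3% of the stretch of the path in which the bonds change the electronic energy at B3LYP-D3(BJ)/def2-SVP in the gas phase is 36.7 kcal/mol above the minimum at the reactant end of the path, with C1-N7 at 2.46 Å (bond order 0.12).

Where does the summit stand? According to the calculation, the transition state lies at 53% of the stretch of the path in which the bonds change. On the position, the blind forecast that the transition state would be late does not hold: judged by how far the bond changes have come, the transition state is central.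

How high is that summit? The calculation gives a barrier of 58.3 kcal/mol in electronic energy above the minimum at the reactant end of the path at B3LYP-D3(BJ)/def2-SVP in the gas phase. A second level on the same geometry gives a barrier of 58.2 kcal/mol in electronic energy above the minimum at the reactant end of the path at ωB97M-V/def2-TZVP//B3LYP-D3(BJ)/def2-SVP in the gas phase. On the height, the blind forecast of 46.0 kcal/mol for the barrier in electronic energy above the minimum at the reactant end of the path at B3LYP-D3(BJ)/def2-SVP in the gas phase came out 12.3 kcal/mol too low.

Beyond the summit, look again at the same pair of atoms. In the calculation, at 73% of the stretch of the path in which the bonds change the electronic energy at B3LYP-D3(BJ)/def2-SVP in the gas phase is 53.5 kcal/mol above the minimum at the reactant end of the path, with C1-N7 at 1.92 Å (bond order 0.78).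

Last comes the form of the path as a whole: the blind forecast that the path would run in one stage holds: the path runs in one stage.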